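Let us begin with what the forecaster could see, and what it could not. It had the two structures, the bonds that change, the level and the medium; it had no number from the calculation. We write the step on the board as `Br[C:7]([CH:3]=[CH2:9])=[CH2:6].FC(F)C[CH:4]=[O:5]>>FC(F)C[C@@H:4]1[CH2:9][CH:3]=[C:7](Br)[CH2:6][O:5]1`. The step drawn here, read from left to right, is a hetero-Diels-Alder reaction of a diene with a heterodienophile. Partner A is `[CH2:9]=[CH:3][C:7](=[CH2:6])Br`, which bears C3, C6, C7 and C9, and partner B is `[O:5]=[CH:4]CC(F)F`, which bears C4 and O5.

Reading the labels, C9, a methylene end of partner A, forms a new bond to the carbonyl carbon C4, and C6, the other methylene end, forms a new bond to the carbonyl oxygen O5. The product ring has six atoms, with bromine on C7. C3-C7 rises to a double bond, while C9-C3 and C7-C6 each drop to a single bond, and C4-O5 drops to a single bond too.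

The forecaster judged the pairing of an unactivated diene with a simple aliphatic aldehyde to be electronically poor. It reasoned that the aldehyde should be only a modest acceptor, and that the diene should lack a donor. The forecaster thought that the difluoromethyl group should make the carbonyl slightly more electrophilic by inductive withdrawal. The forecaster concluded that the barrier should reflect this mismatch, with slight relief from that group.

The forecaster expected unequal bonds at the saddle point. It took C9 for the nucleophilic terminus, probably mistakenly, as in this diene that is more likely C6, and reasoned that C9 and the electrophilic carbon C4 should bond readily, so that C9-C4 should be the advanced bond. It thought that oxygen should be the less reactive end, so that C6-O5 should stay long. The forecaster reasoned that a moderately exothermic step with forming bonds still long should have a central transition state.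

With that on the board, we turn to the calculation. The level is ωB97M-V/def2-TZVP//B3LYP-D3(BJ)/def2-SVP in the gas phase, the energies are given in enthalpy and a barrier is counted from the separated molecules, unless something else is named. The path computed for this step runs through the exo saddle point.

We take the frontier orbitals of the separated partners: the gap from the HOMO of partner A to the LUMO of partner B at B3LYP-D3(BJ)/def2-SVP, 5.6 eV, is smaller than the gap from the HOMO of partner B to the LUMO of partner A at B3LYP-D3(BJ)/def2-SVP, 6.0 eV. Then we split the cost of reaching the saddle point by partner: the 25.3 kcal/mol of electronic energy to distort partner A, the 15.9 kcal/mol of electronic energy to distort partner B and the electronic interaction energy of -19.1 kcal/mol between them add up to the barrier of 22.1 kcal/mol in electronic energy above the separated molecules at B3LYP-D3(BJ)/def2-SVP in the gas phase. Now the enthalpy: the calculation arrives at a barrier of 29.8 kcal/mol above the separated molecules, in enthalpy at ωB97M-V/def2-TZVP//B3LYP-D3(BJ)/def2-SVP in the gas phase. The blind forecast of 28.0 kcal/mol for the barrier in enthalpy above the separated molecules at ωB97M-V/def2-TZVP//B3LYP-D3(BJ)/def2-SVP in the gas phase lies 1.8 kcal/mol under the calculated value and counts as a hit. Across the whole step, we write down a -26.8 kcal/mol reaction energy between the separate, relaxed molecules of the two sides, in enthalpy at ωB97M-V/def2-TZVP//B3LYP-D3(BJ)/def2-SVP in the gas phase.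

Next we look at the geometry of the saddle point, beginning with the carbon-carbon contact. The optimised structure has C9-C4 at 2.10 Å at the transition state. The forecast of 2.02 Å for C9-C4 is 0.08 Å shorter than the calculated value and counts as a hit. On the carbon-oxygen side, the calculation places C6-O5 at 2.01 Å. The forecast of 2.50 Å for C6-O5 is 0.49 Å longer than the calculated value. The ring of the product carries C9-C4 at 1.53 Å at the product end of the path and C6-O5 at 1.41 Å.

Lengths are one ruler, and we want a second one on the board. Charges are IAO charges and bond orders are Wiberg bond orders in the IAO basis, at B3LYP-D3(BJ)/def2-SVP. The two new contacts show a bond order of 0.44 for C9-C4 at the transition state and a bond order of 0.37 for C6-O5. Around the ring, the bonds of the diene framework stand at a bond order of 1.39 for C3-C7, a bond order of 1.44 for C9-C3 and a bond order of 1.46 for C7-C6. The carbonyl bond has a bond order of 1.46 for C4-O5. Charge moves between the molecules as well: partner A has given up 0.18 e of charge at the transition state, and partner B has taken up 0.18 e of charge at the transition state. In terms of progress, C9-C4 has made 44% of its change in bond order at the transition state, and C6-O5 has made 37% of its change in bond order. Averaging the pair, the two forming bonds have made 40% of their change in bond order on average. We also note a synchronicity of 0.92 at the transition state. So we come to the position of the saddle point on the path: the blind forecast that the transition state would be central holds: the saddle point is central.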